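Two bonds have to be made in `O=C1CC[N+:4](=[CH2:9])[N-:8]1.Clc1cccc(C[C:1]#[CH:6])c1>>O=C1CC[N:4]2[CH2:9][C:1](Cc3cccc(Cl)c3)=[CH:6][N:8]12`, C9-C1 and N8-C6, and none has to be broken outright: C9-N4 drops to a single bond, and C1-C6 drops from a triple to a double bond. The step drawn here, read from left to right, is a 1,3-dipolar cycloaddition of an azomethine imine to an alkyne. The azomethine imine is a five-membered ring of N4, N8 and three carbons: a carbonyl carbon bonded to N8, and two methylene carbons that lead from the carbonyl carbon to N4. N4 carries the formal positive charge and, outside the ring, a double bond to the methylene carbon C9. N8 carries the formal negative charge and is bonded to N4 and to the carbonyl carbon. The three-atom unit C9, N4, N8 has C9 and N8 as its ends. The alkyne is terminal: C6 bears a hydrogen, and C1 bears a methylene group that links it to a benzene ring with a chlorine atom meta to that methylene group. The product has a new five-membered ring of N4, C9, C1, C6 and N8, fused to the original ring through the nitrogen-nitrogen bond, and it carries no formal charges. In this ring C1 bears the chlorophenylmethyl group and is bonded to C9, while C6 bears the hydrogen and is bonded to N8. On geometries from B3LYP-D3(BJ)/def2-SVP throughout: electronic energies in the gas phase, with barriers from the separated molecules. Between B3LYP-D3(BJ)/def2-SVP and B3LYP-D3(BJ)/def2-TZVP this step's barrier moves by +4.6 kcal/mol: from 4.2 kcal/mol to 8.8 kcal/mol. In its class the 392 steps computed alike have a median move of +4.2 kcal/mol; eight of ten are found in the span from +3.2 kcal/mol to +5.2 kcal/mol: this step lies inside that span. For a next step of this class computed alike: add the class's median to the barrier at B3LYP-D3(BJ)/def2-SVP and allow for 1.0 kcal/mol: in eight of ten or more of these steps the sum lay that near the barrier at B3LYP-D3(BJ)/def2-TZVP. This step itself: 4.2 kcal/mol at B3LYP-D3(BJ)/def2-SVP against 8.8 kcal/mol at B3LYP-D3(BJ)/def2-TZVP, 4.6 kcal/mol apart; with the median added 8.4 kcal/mol, 0.4 kcal/mol apart: within the allowance. This step is itself among the 392 steps counted.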